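Let us start with what sits on the reacting atoms in the step on our board, `CC(C)(C)[N+:7](=[CH2:5])[O-:1].FC(F)(F)C(F)(F)[CH:6]=[CH2:3]>>CC(C)(C)[N:7]1[CH2:5][CH2:3][C@H:6](C(F)(F)C(F)(F)F)[O:1]1`. N7 carries a tert-butyl group and is bonded to O1 and to the methylene carbon C5. N7 bears the formal positive charge and O1 the formal negative one. In the partner, C6 carries the pentafluoroethyl group, and C3 is a bare methylene end joined to C6 by the double bond.

The step drawn here, read from left to right, is a 1,3-dipolar cycloaddition of a nitrone to an alkene.

Reading the drawing, C5-C3 forms and O1-C6 forms. C5-N7 drops to a single bond, and C3-C6 drops to a single bond. The product ring holds five atoms: N7, C5, C3, C6 and O1.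

What should we look for before any calculation? The forecaster reasoned that the tert-butyl group would raise the filled orbital of the nitrone. It reasoned that the pentafluoroethyl group would lower the empty orbital of the alkene. That match should lower the barrier somewhat. For the overall energy, the forecaster argued that two sigma bonds replacing two pi bonds should make the step exothermic.

Now we turn to the calculation. Energies are given in electronic energy at ωB97M-V/def2-TZVP//B3LYP-D3(BJ)/def2-SVP in the gas phase and a barrier is counted from the separated molecules, unless something else is named. This step's numbers are for its endo transition state.

How high is the climb? The calculation gives a barrier that comes to 13.4 kcal/mol in electronic energy above the separated molecules at ωB97M-V/def2-TZVP//B3LYP-D3(BJ)/def2-SVP in the gas phase.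

The blind forecast of 14.0 kcal/mol for the barrier in electronic energy above the separated molecules at ωB97M-V/def2-TZVP//B3LYP-D3(BJ)/def2-SVP in the gas phase lies 0.6 kcal/mol over the calculated value and counts as a hit.

From where else can we count? The minimum at the reactant end of the path is the complex of the two partners, and it offers a second place to start. From that complex we find a barrier that comes to 20.4 kcal/mol in electronic energy above the complex of the two partners at ωB97M-V/def2-TZVP//B3LYP-D3(BJ)/def2-SVP in the gas phase.

Let us now ask how far apart the two zeros lie on the level that produced the geometries. Counted from the complex of the two partners the barrier in electronic energy at B3LYP-D3(BJ)/def2-SVP in the gas phase is 10.5 kcal/mol higher than counted from the separated molecules. One caution: in a basis of this size each partner borrows the other's basis functions once the two are close, which lowers the complex and the transition state by a few kcal/mol against the separated molecules (basis-set superposition).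

Next we keep the geometries on the board and change only the level of theory. On the geometries optimised at B3LYP-D3(BJ)/def2-SVP, the saddle point's and those of the minima on both sides, the barrier in electronic energy above the separated molecules in the gas phase comes to 5.2 kcal/mol at B3LYP-D3(BJ)/def2-SVP, 4.4 kcal/mol at PBE0-D3(BJ)/def2-SVP, 8.1 kcal/mol at ωB97X-D/def2-SVP and 13.4 kcal/mol at ωB97M-V/def2-TZVP.

Each of the other two levels can be held against the level of the geometries. In electronic energy in the gas phase, the change from B3LYP-D3(BJ)/def2-SVP to PBE0-D3(BJ)/def2-SVP//B3LYP-D3(BJ)/def2-SVP moves the barrier, counted from the separated molecules, by 0.8 kcal/mol: the two values count as about the same.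

In electronic energy in the gas phase, the change from B3LYP-D3(BJ)/def2-SVP to ωB97X-D/def2-SVP//B3LYP-D3(BJ)/def2-SVP raises the barrier, counted from the separated molecules, by 2.9 kcal/mol.

Continuum solvent comes last, with two media and two models for each.

The barrier, counted from the separated molecules, rises by 1.4 kcal/mol on the way from the gas phase into a conductor-like polarizable continuum model of toluene, at B3LYP-D3(BJ)/def2-SVP, in electronic energy, and the barrier, counted from the separated molecules, moves by 0.8 kcal/mol on the way from the gas phase into the SMD (solvation model based on density) continuum model of toluene, at B3LYP-D3(BJ)/def2-SVP, in electronic energy: the two values count as about the same.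

The barrier, counted from the separated molecules, rises by 2.5 kcal/mol on the way from the gas phase into a conductor-like polarizable continuum model of acetonitrile, at B3LYP-D3(BJ)/def2-SVP, in electronic energy, and the barrier, counted from the separated molecules, rises by 1.1 kcal/mol on the way from the gas phase into the SMD (solvation model based on density) continuum model of acetonitrile, at B3LYP-D3(BJ)/def2-SVP, in electronic energy.

That leaves the place where the step leads, the ring `CC(C)(C)N1CC[C@H](C(F)(F)C(F)(F)F)O1`.

The step has a reaction energy of -26.1 kcal/mol in electronic energy between the minima at the two ends of the path at ωB97M-V/def2-TZVP//B3LYP-D3(BJ)/def2-SVP in the gas phase.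

We also have a reaction energy of -21.1 kcal/mol in electronic energy between the minima at the two ends of the path at B3LYP-D3(BJ)/def2-SVP in the gas phase.

Then comes a reaction energy of -35.8 kcal/mol in electronic energy between the separate, relaxed molecules of the two sides at ωB97M-V/def2-TZVP//B3LYP-D3(BJ)/def2-SVP in the gas phase.

The blind forecast of -28.0 kcal/mol for the reaction energy in electronic energy between the separate, relaxed molecules of the two sides at ωB97M-V/def2-TZVP//B3LYP-D3(BJ)/def2-SVP in the gas phase lies 7.8 kcal/mol over the calculated value.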